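The groups at the reacting atoms can be read straight off the drawing: `[N-:8]=[N+:2]=[O:6].C=CC[CH:7]=[CH2:5]>>C=CC[C@@H:7]1[N:8]=[N:2][O:6][CH2:5]1`. As drawn, from left to right, this step is a 1,3-dipolar cycloaddition of nitrous oxide to an alkene. The alkene partner is a five-carbon diene with one methylene group between its two double bonds. At the reacting double bond, C7 carries one hydrogen and an allyl group, while C5 is a methylene end with two hydrogens and no substituent. Nitrous oxide is a chain of three atoms: N8 at one end with the negative formal charge, N2 in the middle with the positive one, and O6 at the other end. O6 bonds to C5 and N8 bonds to C7, and these two new bonds close a five-membered ring. C5-C7 drops to a single bond, and O6-N2 drops to a single bond. The product carries no formal charges, and C7 is drawn as a stereocentre. The structures are the gas-phase ones throughout, and a solvent model is laid on them in single-point calculations; all barriers rest on electronic energies from B3LYP-D3(BJ)/def2-SVP; barriers are heights above the separated molecules. For this step the calculation gives a barrier of 23.6 kcal/mol in a conductor-like polarizable continuum model of acetonitrile and of 22.0 kcal/mol in the SMD (solvation model based on density) continuum model of acetonitrile: a change of -1.6 kcal/mol. Across the 284 steps counted in this class, a median shift of -1.5 kcal/mol is found, and a span of -1.9 kcal/mol to -1.2 kcal/mol for eight of ten; this step is one of the counted; it lies within that span. For a further step that belongs to this class, the barrier in the SMD model of acetonitrile is estimated as the one in the conductor-like model of acetonitrile less 1.5 kcal/mol; that estimate has a margin of 0.4 kcal/mol (so far does the span reach from its median); that margin is on the change of model alone. Taking this step as the case, 23.6 kcal/mol less 1.5 kcal/mol is 22.1 kcal/mol, and the calculation in the SMD model of acetonitrile has 22.0 kcal/mol, a distance of 0.1 kcal/mol, inside the margin; had nothing been taken off, 1.6 kcal/mol would lie between the two.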